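In `O=S1(=O)c2c(C(N(C[CH:5]=[CH2:4])c3c1ccc[c:7]3)=O)cccc2>>c1ccc2S(=O)(=O)c3ccc[c:7]4[C@H:5]([CH2:4])CN(C(c2c1)=O)c43`, C7 is an aryl carbon that carries the unpaired electron. Its neighbour in the benzene ring bears the nitrogen, and on the other side of that nitrogen-bearing carbon stands the carbon bearing the sulfonyl group. The nitrogen also carries a carbonyl carbon and the allyl group, whose methylene links it to C5. C5 bears one hydrogen and is double-bonded to the terminal C4. The nitrogen, the carbonyl carbon and the sulfur belong to a seven-membered ring fused to two benzene rings.

One new bond is drawn, C5-C7, and no bond is drawn as breaking. C4-C5 turns into a single bond, and in the product the unpaired electron sits on C4, a methylene end attached to the new ring. The reaction is a five-membered ring closure by an aryl radical on an allyl group.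

Three questions are open from the drawing alone. How far apart are C5 and C7 at the transition state? How much has C4-C5 stretched there? And what does the closure cost?

The calculation finds C5-C7 measuring 2.32 Å in the transition structure, with a C4-C5 distance of 1.34 Å in the transition state. Beside it stands a C4-C5 distance of 1.32 Å at the reactant end. On the other side lie a C5-C7 distance of 1.52 Å at the path's end and a C4-C5 distance of 1.48 Å at the product end of the path.

Now the energies. For these, gas-phase free energy (low modes treated after Grimme, 298 K, 1 atm) is meant, measured from the reactant-side minimum. OrbMol v2 (a neural network potential) supplied both geometries and energies. The ring closure has a barrier of 1.9 kcal/mol. For the step as drawn, the calculation gives a reaction energy of -34.8 kcal/mol, from one end of the path to the other. The path was traced from one initial conformer. The potential was trained to match ωB97M-V with def2-TZVPD.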